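The bonds to be made and broken are read from the reaction as drawn, `COC(=O)[C@:3]12[C@@H](C=O)[C@H](C)[C@H:2]([CH:9]=[CH:1]1)[O:6][C:4]2=O>>COC(=O)[C:3]1=[CH:1][CH:9]=[CH:2][C@@H](C)[C@@H]1C=O.O=[C:4]=[O:6]`. As drawn, from left to right, this step is a retro-Diels-Alder loss of carbon dioxide from the bicyclic adduct of a 2-pyrone and an alkene. C3-C4 and C2-O6 are the two bonds that break, and no pair of atoms lying apart on the left is joined on the right. The reactant is one bridged bicyclic molecule: a six-membered carbocycle spanned by a lactone bridge of two atoms. C3 and C2 are the bridgeheads, and the lactone bridge runs from C3 through the carbonyl carbon C4 and the ring oxygen O6 to C2. Loss of C3-C4 and C2-O6 sets that bridge free as carbon dioxide, one of the two products, in which C4 holds O6 and its drawn carbonyl oxygen. O6-C4 rises to a double bond. In the carbocycle, C3-C1 rises to a double bond and C9-C2 rises to a double bond, while C1-C9, the ring double bond of the reactant, drops to a single bond. The other product is a monocyclic six-membered carbocycle with two conjugated ring double bonds. The methyl ester group stands on C3, and its carbonyl carbon is attached to the new C3-C1 double bond in that product. C1, C9 and C2 each carry one hydrogen. The formyl group stands on the ring carbon next to C3, the methyl group on the ring carbon next to C2. In this class one molecule becomes two; a single level serves throughout, B3LYP-D3(BJ)/def2-SVP in the gas phase, for geometries and harmonic frequencies too; both reaction energies are taken between the separate, relaxed molecules of the two sides, the reactant side's energy being taken off the product side's; free energies are for ideal gases at 298.15 K, each species at 1 atm. For this step the calculation gives a reaction energy of -10.7 kcal/mol in electronic energy and of -25.7 kcal/mol in free energy: its correction is -15.0 kcal/mol. One molecule ends as two, so vibration has turned into free motion: the entropy term alone comes to -13.2 kcal/mol; zero-point energy and thermal enthalpy make up the other -1.8 kcal/mol of the correction. Taking every class together, over 8,144 computed steps in which one molecule becomes two, none larger than 24 non-hydrogen atoms, the corrections have their median at -15.1 kcal/mol; -17.1 kcal/mol to -13.3 kcal/mol holds four in five; where no class is known, take 15.1 kcal/mol off the electronic reaction energy and keep a margin of 2.0 kcal/mol. That margin comes from the steps counted, most of which lose a small molecule, and does not hold for every class: many steps that split a molecule take off about 18 kcal/mol. Narrowed to this class (384 counted steps) the median correction is -15.2 kcal/mol and four in five fall between -15.6 kcal/mol and -14.8 kcal/mol; this step lies inside that range. The class's rule gives a further step's reaction energy in free energy as its electronic reaction energy less 15.2 kcal/mol, give or take 0.4 kcal/mol, that range's farthest reach from its median; it is the correction's spread that the margin measures: how accurate the reaction energy is at this level is another matter. Here the rule by the count of molecules yields -25.8 kcal/mol and the calculation -25.7 kcal/mol: a gap of 0.1 kcal/mol, inside that rule's margin of 2.0 kcal/mol. With the class known, -10.7 kcal/mol less 15.2 kcal/mol comes to -25.9 kcal/mol, which leaves 0.2 kcal/mol to the computed -25.7 kcal/mol, inside the class's margin of 0.4 kcal/mol; the nearer estimate is the coarser one.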